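Notes to self on what "the barrier" means for this cycloaddition. Start from the drawings. The diene is `[CH2:1]=[CH:6]/[CH:3]=[CH:5]/Cl`: a chain of four carbons, C1, C6, C3 and C5, with a chlorine on the C5 end and a plain methylene end at C1. The other partner is `O=C1[CH:7]=[C:2](Cl)CCC1`, a six-membered ring holding a ketone and one ring double bond, C2-C7. C7 sits next to the carbonyl carbon and carries a hydrogen; C2 carries the second chlorine and a ring methylene.

With labels the whole thing is `Cl/[CH:5]=[CH:3]/[CH:6]=[CH2:1].O=C1CCC[C:2](Cl)=[CH:7]1>>O=C1CCC[C@@:2]2(Cl)[CH2:1][CH:6]=[CH:3][C@@H:5](Cl)[C@@H:7]12`. Two bonds form: C1-C2 is a new bond, and C5-C7 is a new bond. C1-C6 drops to a single bond, C3-C5 drops to a single bond, C2-C7 drops to a single bond, and C6-C3 rises to a double bond. The reacting atoms make a ring of six at the transition state, and the arrangement is endo. The product `O=C1CCC[C@@:2]2(Cl)[CH2:1][CH:6]=[CH:3][C@@H:5](Cl)[C@@H:7]12` has two fused six-membered rings, one chlorine on the ring-fusion carbon C2 and the other on C5, next to the other fusion carbon C7.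

Questions to keep open: how high is the climb from the two free molecules? And how does that height depend on which kind of energy I quote for the very same saddle point?

Convention for these notes: the level is ωB97M-V/def2-TZVP//B3LYP-D3(BJ)/def2-SVP in the gas phase and the energies are given in electronic energy, unless something else is named; a barrier is counted from the separated molecules.

The bare starting figure from the calculation is a barrier of 25.7 kcal/mol in electronic energy above the separated molecules at ωB97M-V/def2-TZVP//B3LYP-D3(BJ)/def2-SVP in the gas phase.

Now walk through the kinds of energy. With the vibrational ground level counted in, going from electronic energy to electronic energy with zero-point energy at B3LYP-D3(BJ)/def2-SVP in the gas phase raises the barrier, counted from the separated molecules, by 1.6 kcal/mol. That leaves a barrier of 27.3 kcal/mol in electronic energy with zero-point energy above the separated molecules at ωB97M-V/def2-TZVP//B3LYP-D3(BJ)/def2-SVP in the gas phase.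

The enthalpy of activation is the difference in enthalpy between the saddle point and the starting molecules, thermal contributions included. For this pair, going from electronic energy to enthalpy at B3LYP-D3(BJ)/def2-SVP in the gas phase moves the barrier, counted from the separated molecules, by 0.8 kcal/mol, which counts as about the same. The computed value is a barrier of 26.5 kcal/mol in enthalpy above the separated molecules at ωB97M-V/def2-TZVP//B3LYP-D3(BJ)/def2-SVP in the gas phase.

What happens on passing to free energy? Here going from electronic energy to free energy (harmonic, 1 atm) at B3LYP-D3(BJ)/def2-SVP in the gas phase raises the barrier, counted from the separated molecules, by 15.6 kcal/mol. The saddle point then carries a barrier of 41.3 kcal/mol in free energy (harmonic, 1 atm) above the separated molecules at ωB97M-V/def2-TZVP//B3LYP-D3(BJ)/def2-SVP in the gas phase.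

Next, the handling of the low modes. With the other treatment the calculation gives a barrier of 41.9 kcal/mol in free energy (low modes after Grimme, 1 atm) above the separated molecules at ωB97M-V/def2-TZVP//B3LYP-D3(BJ)/def2-SVP in the gas phase.

Finally the standard state. In the harmonic treatment I get a barrier of 39.4 kcal/mol in free energy (harmonic, 1 M) above the separated molecules at ωB97M-V/def2-TZVP//B3LYP-D3(BJ)/def2-SVP in the gas phase. With both changes made, the same saddle point has a barrier of 40.0 kcal/mol in free energy (low modes after Grimme, 1 M) above the separated molecules at ωB97M-V/def2-TZVP//B3LYP-D3(BJ)/def2-SVP in the gas phase.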